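Let me write the step down: `C[N-:2][N+:1]#[C:6]c1ccccc1.CS[C:9]#[CH:3]>>CS[c:9]1[n:2](C)[n:1][c:6](-c2ccccc2)[cH:3]1`. I start with the groups. N2 carries a methyl group and the formal negative charge. N1, its neighbour, carries the formal positive charge and a triple bond to C6. C6 carries a phenyl ring. In the other molecule, C9 carries a methylthio group and C3 carries a hydrogen. C3 and C9 share a triple bond. Partner A is `C[N-:2][N+:1]#[C:6]c1ccccc1`, which bears N1, N2 and C6, and partner B is `[CH:3]#[C:9]SC`, which bears C3 and C9.

As drawn, from left to right, this step is a 1,3-dipolar cycloaddition of a nitrile imine to an alkyne.

Now the bonds. Two bonds form: C6-C3 and N2-C9. The drawing shows no bond that breaks. The new bonds tie the ends of partner A to the ends of partner B. The product has a new ring of five atoms.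

I have open questions. Do both new bonds arise in one stage, or does an intermediate lie between? Which bond moves first? Which partner gives electrons? How high is the barrier?

I take the path now. Along the path the bonds change in one stage. Along the path C6-C3 changes before N2-C9.

I go to the saddle point. Its optimised structure has a single imaginary frequency of 308i cm-1 and lengths of 2.29 Å for C6-C3 and 2.57 Å for N2-C9 at the transition state. How far has each new bond come? I fix my terms here. The charges are IAO charges and the bond orders are of Wiberg's kind, in the IAO basis, at B3LYP-D3(BJ)/def2-SVP. The same structure carries a bond order of 0.23 for C6-C3 at the transition state and a bond order of 0.15 for N2-C9. The two forming bonds have made 15% of their change in bond order on average. What about the two triple bonds as drawn? I find a bond order of 2.05 for C6-N1 and a bond order of 2.56 for C3-C9. Where does that place the saddle point on the path? The saddle point is early.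

I return to the electrons and look at the frontier orbitals. The gap from the HOMO of partner A to the LUMO of partner B at B3LYP-D3(BJ)/def2-SVP, 5.7 eV, is larger than the gap from the HOMO of partner B to the LUMO of partner A at B3LYP-D3(BJ)/def2-SVP, 4.7 eV. Then the charges. On partner A, I set a charge of -0.06 e on C6 at the reactant end of the path beside a charge of 0.04 e on C6 at the transition state. On partner B, I set a charge of -0.24 e on C3 at the reactant end of the path beside a charge of -0.27 e on C3 at the transition state.

Now the energy. Energies are given in free energy (harmonic, 1 M) at ωB97M-V/def2-TZVP//B3LYP-D3(BJ)/def2-SVP in the gas phase and a barrier is counted from the complex of the two partners, unless something else is named. The climb comes out as a barrier of 11.4 kcal/mol at ωB97M-V/def2-TZVP//B3LYP-D3(BJ)/def2-SVP in the gas phase, in free energy (harmonic, 1 M), above the complex of the two partners. Where does the step end? I land on a -101.4 kcal/mol reaction energy at ωB97M-V/def2-TZVP//B3LYP-D3(BJ)/def2-SVP in the gas phase, in free energy (harmonic, 1 M), between the minima at the two ends of the path.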